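I start with what is drawn. The reactant is `C[CH2:9]/[CH:1]=[CH:6]\[N:7]=[CH2:4]`. C9 is a saturated carbon. It carries a methyl group, the hydrogen H9 and a bond to C1. C1 is joined to C6 by a double bond, and C6 is bonded to the nitrogen N7. N7 is drawn with a double bond to the terminal methylene carbon C4 and bears no hydrogen.

Now the product, `C[CH-:9]/[CH:1]=[CH:6]\[NH+:7]=[CH2:4]`. The former H9 sits on N7, which is drawn with a positive formal charge. C9 is drawn with a negative formal charge. So one hydrogen changes its place. C9-H9 breaks. N7-H9 forms. I write the whole step down and commit to it: `C[CH2:9]/[CH:1]=[CH:6]\[N:7]=[CH2:4]>>C[CH-:9]/[CH:1]=[CH:6]\[NH+:7]=[CH2:4]`.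

Which atoms take part at the saddle point? I count H9, C9, C1, C6 and N7. At the saddle point the reacting atoms form a ring of five atoms.

The saddle point and the minima on both sides of it were optimised at B3LYP-D3(BJ)/def2-SVP in the gas phase. Every other level is a single point on those geometries. That leaves me with questions. How high is the barrier for this hydrogen shift? How much does that number move when the level changes? What does the dispersion term do to it? What does the step cost between its two end minima?

I need a convention for the energies, and I fix it now: barriers are counted from the minimum at the reactant end of the path; unless something else is named they are given in electronic energy, in the gas phase, at B3LYP-D3(BJ)/def2-SVP.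

I take the shifts ahead of the barriers. I begin with the dispersion term, going by the calculation: at B3LYP-D3(BJ)/def2-SVP, in electronic energy, the D3(BJ) dispersion term moves the barrier, counted from the minimum at the reactant end of the path, by 0.6 kcal/mol, which counts as about the same.

Next I go from the geometry's own level to the two levels with the other basis set, one name at a time. The calculation gives the following for this saddle point: in electronic energy in the gas phase, the change from B3LYP-D3(BJ)/def2-SVP to M06-2X/def2-TZVP//B3LYP-D3(BJ)/def2-SVP raises the barrier, counted from the minimum at the reactant end of the path, by 5.4 kcal/mol. Then comes the remaining level, and here the calculation says that in electronic energy in the gas phase, the change from B3LYP-D3(BJ)/def2-SVP to ωB97M-V/def2-TZVP//B3LYP-D3(BJ)/def2-SVP raises the barrier, counted from the minimum at the reactant end of the path, by 6.6 kcal/mol.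

Now the barriers themselves, in the same order of levels. According to the calculation, with the saddle point and the minima on both sides kept as optimised at B3LYP-D3(BJ)/def2-SVP, the barrier in electronic energy above the minimum at the reactant end of the path in the gas phase comes to 42.7 kcal/mol at B3LYP-D3(BJ)/def2-SVP, 43.3 kcal/mol at B3LYP/def2-SVP, 48.1 kcal/mol at M06-2X/def2-TZVP and 49.3 kcal/mol at ωB97M-V/def2-TZVP.

The reaction energies get a paragraph of their own. At the geometry's own level the calculation gives a 23.6 kcal/mol reaction energy in electronic energy between the minima at the two ends of the path at B3LYP-D3(BJ)/def2-SVP in the gas phase. With the dispersion term left out it gives a 23.6 kcal/mol reaction energy in electronic energy between the minima at the two ends of the path at B3LYP/def2-SVP//B3LYP-D3(BJ)/def2-SVP in the gas phase. On the same geometries the next single points give a 28.1 kcal/mol reaction energy in electronic energy between the minima at the two ends of the path at M06-2X/def2-TZVP//B3LYP-D3(BJ)/def2-SVP in the gas phase. For the remaining level the calculation gives a 30.8 kcal/mol reaction energy in electronic energy between the minima at the two ends of the path at ωB97M-V/def2-TZVP//B3LYP-D3(BJ)/def2-SVP in the gas phase.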